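In the azomethine imine `[CH2:1]=[N+:9](C)[N-:5]C(C)=O`, N5 carries the acetyl group and a formal negative charge, N9 carries a methyl group and a formal positive charge, and C1 is the methylene end, double-bonded to N9. In the alkyne `C[C:8]#[C:4]C=O`, the formyl group sits on C4 and a methyl group sits on C8. The step is drawn as `CC(=O)[N-:5][N+:9](C)=[CH2:1].C[C:8]#[C:4]C=O>>CC(=O)[N:5]1[N:9](C)[CH2:1][C:8](C)=[C:4]1C=O`. Bonds C1-C8 and N5-C4 form, C1-N9 drops to a single bond, and C8-C4 drops to a double bond. The product `CC(=O)N1C(C=O)=C(C)CN1C` holds a five-membered ring. The step drawn here, read from left to right, is a 1,3-dipolar cycloaddition of an azomethine imine to an alkyne.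

From the structures one would expect the formyl group on C4 to activate the alkyne strongly. The forecaster reasoned that the acetyl group on N5 should stabilize the dipole and raise the barrier somewhat. The forecaster judged that these two effects would have to be weighed against each other. The forecaster expected a strongly negative reaction energy. It reasoned that two new sigma bonds would replace two pi bonds. It expected the double bond of the product to gain from conjugation with N5 and with the formyl group. It thought that the lost stabilization of the acylated dipole should trim the energy release somewhat.

How high is the saddle point? Energies are given in electronic energy at ωB97M-V/def2-TZVP//B3LYP-D3(BJ)/def2-SVP in the gas phase, unless something else is named, and a barrier is counted from the separated molecules. The calculation gives an 11.8 kcal/mol barrier in electronic energy above the separated molecules at ωB97M-V/def2-TZVP//B3LYP-D3(BJ)/def2-SVP in the gas phase. The blind forecast of 13.0 kcal/mol for the barrier in electronic energy above the separated molecules at ωB97M-V/def2-TZVP//B3LYP-D3(BJ)/def2-SVP in the gas phase came out 1.2 kcal/mol too high, which counts as a hit. Zero-point energy brings a 13.4 kcal/mol barrier in electronic energy with zero-point energy above the separated molecules at ωB97M-V/def2-TZVP//B3LYP-D3(BJ)/def2-SVP in the gas phase. Enthalpy shows a 12.6 kcal/mol barrier in enthalpy above the separated molecules at ωB97M-V/def2-TZVP//B3LYP-D3(BJ)/def2-SVP in the gas phase.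

The free energy of activation is the free-energy difference between the saddle point and the starting state, the quantity that enters the rate constant. Free energy places the saddle point at a 27.4 kcal/mol barrier in free energy (harmonic, 1 atm) above the separated molecules at ωB97M-V/def2-TZVP//B3LYP-D3(BJ)/def2-SVP in the gas phase. Treating the low modes after Grimme brings a 27.2 kcal/mol barrier in free energy (low modes after Grimme, 1 atm) above the separated molecules at ωB97M-V/def2-TZVP//B3LYP-D3(BJ)/def2-SVP in the gas phase. Changing the standard state brings a 25.5 kcal/mol barrier in free energy (harmonic, 1 M) above the separated molecules at ωB97M-V/def2-TZVP//B3LYP-D3(BJ)/def2-SVP in the gas phase. The same standard state with the low modes after Grimme gives a 25.3 kcal/mol barrier in free energy (low modes after Grimme, 1 M) above the separated molecules at ωB97M-V/def2-TZVP//B3LYP-D3(BJ)/def2-SVP in the gas phase.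

The calculation also finds a 13.9 kcal/mol barrier in electronic energy above the complex of the two partners at ωB97M-V/def2-TZVP//B3LYP-D3(BJ)/def2-SVP in the gas phase. From that zero, free energy shows a 16.9 kcal/mol barrier in free energy (harmonic, 1 atm) above the complex of the two partners at ωB97M-V/def2-TZVP//B3LYP-D3(BJ)/def2-SVP in the gas phase.

The path closes with a -56.6 kcal/mol reaction energy in electronic energy between the minima at the two ends of the path at ωB97M-V/def2-TZVP//B3LYP-D3(BJ)/def2-SVP in the gas phase. The same two minima show a -55.2 kcal/mol reaction energy in electronic energy between the minima at the two ends of the path at B3LYP-D3(BJ)/def2-SVP in the gas phase. The two sides show a -64.5 kcal/mol reaction energy in electronic energy between the separate, relaxed molecules of the two sides at ωB97M-V/def2-TZVP//B3LYP-D3(BJ)/def2-SVP in the gas phase. The blind forecast of -49.0 kcal/mol for the reaction energy in electronic energy between the separate, relaxed molecules of the two sides at ωB97M-V/def2-TZVP//B3LYP-D3(BJ)/def2-SVP in the gas phase came out 15.5 kcal/mol too high.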